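The bonds we have to make and break stand on the board in `C=C[CH2:6][NH:5][C:7](C)(C)[CH2:2]C>>C=C/[CH:6]=[NH+:5]/[C-:7](C)C.C[CH3:2]`: C2-H6 forms, while C7-C2 and C6-H6 break. Let us read the drawing slowly. On the left we have a secondary amine. N5 carries C6, the methylene end of an allyl group, and C7, which bears two methyl groups and an ethyl group joined through C2. The hydrogen H6 starts on C6 and ends on C2, so the ethyl group leaves C7 and picks up H6 in the same step, departing as `CC`. What remains on the right is `C=C/[CH:6]=[NH+:5]/[C-:7](C)C`, with a formal positive charge on N5 and a formal negative charge on C7. One neutral molecule gives two products, and one of them carries both formal charges.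

Three things are open for us. How high is the saddle point of this step? What does the reaction energy come to? And how far do these numbers differ from level to level? We work with one set of geometries: the saddle point and the minima on both sides are optimised at B3LYP-D3(BJ)/def2-SVP, and every other level is a single point on them. The level is B3LYP-D3(BJ)/def2-SVP in the gas phase and the energies are given in electronic energy, unless something else is named; a barrier is counted from the minimum at the reactant end of the path. For the climb, the calculation gives a barrier of 70.2 kcal/mol in electronic energy above the minimum at the reactant end of the path at B3LYP-D3(BJ)/def2-SVP in the gas phase. The step as a whole comes with a 26.9 kcal/mol reaction energy in electronic energy between the minima at the two ends of the path at B3LYP-D3(BJ)/def2-SVP in the gas phase.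

We keep the structures and turn to the next name on the board. Here our saddle point stands at a barrier of 78.6 kcal/mol in electronic energy above the minimum at the reactant end of the path at M06-2X/def2-TZVP//B3LYP-D3(BJ)/def2-SVP in the gas phase. Beside it we write a 34.6 kcal/mol reaction energy in electronic energy between the minima at the two ends of the path at M06-2X/def2-TZVP//B3LYP-D3(BJ)/def2-SVP in the gas phase. We note the shift as well: set against B3LYP-D3(BJ)/def2-SVP, M06-2X/def2-TZVP//B3LYP-D3(BJ)/def2-SVP raises the barrier, counted from the minimum at the reactant end of the path, by 8.4 kcal/mol, both in electronic energy in the gas phase.

One name remains for us, again on the same structures. The climb now reads as a barrier of 79.6 kcal/mol in electronic energy above the minimum at the reactant end of the path at ωB97M-V/def2-TZVP//B3LYP-D3(BJ)/def2-SVP in the gas phase. For the two ends of the step we put down a 37.9 kcal/mol reaction energy in electronic energy between the minima at the two ends of the path at ωB97M-V/def2-TZVP//B3LYP-D3(BJ)/def2-SVP in the gas phase. The shift goes on the board beneath the other one: set against B3LYP-D3(BJ)/def2-SVP, ωB97M-V/def2-TZVP//B3LYP-D3(BJ)/def2-SVP raises the barrier, counted from the minimum at the reactant end of the path, by 9.4 kcal/mol, both in electronic energy in the gas phase.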